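`FC(F)(F)[C:3]1=[CH:5][CH:9]=[CH:7][C@H:6]1[SiH3:1]`

What sits around the reacting atoms? The silyl group is bound to C6, the one saturated carbon of the five-membered ring, which also carries a hydrogen. One neighbour of C6 is C3, the doubly bonded ring carbon that bears the trifluoromethyl group. The other neighbour is C7, a doubly bonded ring carbon with a hydrogen of its own. The reaction as drawn is `FC(F)(F)[C:3]1=[CH:5][CH:9]=[CH:7][C@H:6]1[SiH3:1]>>FC(F)(F)[C:3]1=[CH:6][C@H:7]([SiH3:1])[CH:9]=[CH:5]1`.

What kind of step is this? As drawn, from left to right, this step is a [1,5]-sigmatropic shift of a silyl group around a cyclopentadiene ring.

Which bonds change? The Si1-C6 bond breaks and the Si1-C7 bond forms. C6-C3 and C9-C5 each rise to a double bond, while C7-C9 and C5-C3 each drop to a single bond.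

How high should the climb be? The forecaster pictured silicon bridging C6 and C7 at the saddle point, with a diffuse negative charge on the ring carbons. It reasoned that large, polarizable silicon should accept that environment readily. It also reasoned that the trifluoromethyl group on C3 should stabilise the charge on the ring. The forecaster expected a barrier somewhat below that of the unsubstituted ring.

Which end should lie lower? The forecaster reasoned that the change should be small between two such similar minima. It thought that the silyl group should sit less comfortably next to the carbon bearing the trifluoromethyl group than on C7. The forecaster expected the product to lie slightly below the reactant.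

How high is the saddle point? Barriers are counted from the reactant at its lowest located minimum; unless something else is named they are given in electronic energy, in the gas phase, at ωB97M-V/def2-TZVP//B3LYP-D3(BJ)/def2-SVP. The calculation gives a barrier in electronic energy above the reactant at its lowest located minimum at ωB97M-V/def2-TZVP//B3LYP-D3(BJ)/def2-SVP in the gas phase that comes to 12.4 kcal/mol. The blind forecast of 13.0 kcal/mol for the barrier in electronic energy above the reactant at its lowest located minimum at ωB97M-V/def2-TZVP//B3LYP-D3(BJ)/def2-SVP in the gas phase came out 0.6 kcal/mol too high, which counts as a hit.

Does that number move when the geometries stay and the level changes? With the saddle point and the minima on both sides kept as optimised at B3LYP-D3(BJ)/def2-SVP, the barrier in electronic energy above the reactant at its lowest located minimum in the gas phase comes to 14.4 kcal/mol at B3LYP-D3(BJ)/def2-SVP, 14.4 kcal/mol at B3LYP-D3(BJ)/6-31G(d), 11.3 kcal/mol at M06-2X/def2-TZVP, 13.9 kcal/mol at ωB97X-D/6-311+G(d,p) and 12.4 kcal/mol at ωB97M-V/def2-TZVP. Each of these can be set against the level of the geometries themselves. First, in electronic energy in the gas phase, the change from B3LYP-D3(BJ)/def2-SVP to B3LYP-D3(BJ)/6-31G(d)//B3LYP-D3(BJ)/def2-SVP moves the barrier, counted from the reactant at its lowest located minimum, by 0.1 kcal/mol, which counts as about the same. Next, in electronic energy in the gas phase, the change from B3LYP-D3(BJ)/def2-SVP to M06-2X/def2-TZVP//B3LYP-D3(BJ)/def2-SVP lowers the barrier, counted from the reactant at its lowest located minimum, by 3.1 kcal/mol. Finally, in electronic energy in the gas phase, the change from B3LYP-D3(BJ)/def2-SVP to ωB97X-D/6-311+G(d,p)//B3LYP-D3(BJ)/def2-SVP moves the barrier, counted from the reactant at its lowest located minimum, by 0.5 kcal/mol, which counts as about the same.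

Where does the step lead? The step brings a 0.0 kcal/mol reaction energy in electronic energy between the minima at the two ends of the path at ωB97M-V/def2-TZVP//B3LYP-D3(BJ)/def2-SVP in the gas phase. The calculation also has a 1.2 kcal/mol reaction energy in electronic energy between the minima at the two ends of the path at B3LYP-D3(BJ)/def2-SVP in the gas phase. The two sides show a 0.0 kcal/mol reaction energy in electronic energy between the separate, relaxed molecules of the two sides at ωB97M-V/def2-TZVP//B3LYP-D3(BJ)/def2-SVP in the gas phase. The blind forecast of -1.5 kcal/mol for the reaction energy in electronic energy between the separate, relaxed molecules of the two sides at ωB97M-V/def2-TZVP//B3LYP-D3(BJ)/def2-SVP in the gas phase came out 1.5 kcal/mol too low, which counts as a hit.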